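A: The step as drawn is `COC/[CH:1]=[CH:6]/[CH2:9][Si:4](F)(F)F>>COC[C@@H:1]([CH:6]=[CH2:9])[Si:4](F)(F)F`. On the left, Si4 carries three fluorines and stands on the methylene end, C9. Next to C9 comes C6, doubly bonded to C1, and C1 carries the methoxymethyl group.

B: And on the right?

A: Si4 stands on C1, beside the methoxymethyl group, and C6 and C9 make up a terminal vinyl group.

A: As drawn, from left to right, this step is a 1,3-silyl shift of an allylsilane.

B: Which bonds have to change?

A: Si4-C1 forms and Si4-C9 breaks. C6-C1 drops to a single bond, and C9-C6 rises to a double bond.

B: Does the path pass through an intermediate, or is this one event?

A: The path has a single stage.

B: How long are the two silicon-carbon bonds at the saddle point?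

A: The ends of the path have Si4-C9 at 1.85 Å at the reactant end of the path and Si4-C1 at 1.87 Å at the product end of the path. At the saddle point, the calculation has this pair in view: Si4-C1 at the transition state, 2.17 Å, and Si4-C9, 2.15 Å, are about the same.

B: How far has each bond come, and where does that place the saddle point?

A: First the convention: the charges are IAO charges and the bond orders are of Wiberg's kind, in the IAO basis, at B3LYP-D3(BJ)/def2-SVP. Si4-C1 has covered 41% of the way to its product bond order at the transition state, and Si4-C9 has covered 58% of the way to its product bond order. The two carbon-carbon bonds of the chain show a bond order of 1.27 for C9-C6 and a bond order of 1.29 for C6-C1. The two forming and breaking bonds have made 49% of their change in bond order on average, and this is a central transition state.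

B: What happens to the charge on silicon and on the two carbons it bridges?

A: Silicon carries 1.77 e on Si4 at the reactant end of the path and 1.77 e on Si4 at the transition state. The methylene end carries -0.58 e on C9 at the reactant end of the path and -0.48 e on C9 at the transition state. The carbon bearing the methoxymethyl group carries -0.14 e on C1 at the reactant end of the path and -0.31 e on C1 at the transition state.

B: What motion carries the molecule across the saddle point?

A: The optimised structure has a single imaginary frequency of 371i cm-1. Of the stretching of the two forming and breaking bonds in the imaginary mode, Si4-C1 makes up 49%, and of the stretching of the two forming and breaking bonds in the imaginary mode, Si4-C9 makes up 51%.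

B: How high is the climb, and where does the step end?

A: Here the level is ωB97M-V/def2-TZVP//B3LYP-D3(BJ)/def2-SVP in the gas phase, energies are told in electronic energy and a barrier is measured from the reactant at its lowest located minimum, save where something else is named. The climb comes out as a barrier of 45.5 kcal/mol in electronic energy above the reactant at its lowest located minimum at ωB97M-V/def2-TZVP//B3LYP-D3(BJ)/def2-SVP in the gas phase. The step closes with a 1.1 kcal/mol reaction energy in electronic energy between the reactant and the product, each at its lowest located minimum at ωB97M-V/def2-TZVP//B3LYP-D3(BJ)/def2-SVP in the gas phase.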